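Drawn out, the boryl case is `c1ccc([N-:4][N+:9]#[CH:2])cc1.COB(OC)[C:5]#[CH:8]>>COB(OC)[c:5]1[n:4](-c2ccccc2)[n:9][cH:2][cH:8]1`. The partner `[CH:2]#[N+:9][N-:4]c1ccccc1` has a phenyl group on N4 and a bare hydrogen on C2. The alkyne `[CH:8]#[C:5]B(OC)OC` has the dimethoxyboryl group on C5 and a hydrogen on C8. Replace that group with 4-fluorophenyl and the alkyne becomes `[CH:8]#[C:5]c1ccc(F)cc1`; nothing else changes. Two bonds form, C2-C8 and N4-C5. The product `COB(OC)[c:5]1[cH:8][cH:2][n:9][n:4]1-c1ccccc1` holds a five-membered ring. The group that varies therefore stands directly on an atom that takes on a new bond, right beside the phenyl-bearing N4 once the ring has closed.

From these structures the forecaster reasoned that the barrier would depend mainly on how low the alkyne's empty orbital would lie and how much the group on C5 would get in the way of the phenyl on N4. The forecaster thought the 4-fluorophenyl ring would lower that orbital somewhat by conjugation with the triple bond. The forecaster expected some twisting cost beside the phenyl on N4. The forecaster reasoned that the vacant p orbital on boron would pull the orbital down considerably. The boryl group should also get in the way no more than the fluorophenyl ring would. The forecaster concluded that the dimethoxyboryl member would have the lower barrier, and that a gap would separate the two barriers.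

What follows is electronic energy at ωB97M-V/def2-TZVP on geometries from B3LYP-D3(BJ)/def2-SVP in the gas phase, with each barrier counted from the separated molecules, wherever nothing else is named. The blind forecast that the dimethoxyboryl member would have the lower barrier holds: the barrier in electronic energy above the separated molecules at ωB97M-V/def2-TZVP//B3LYP-D3(BJ)/def2-SVP in the gas phase for the 4-fluorophenyl member, 6.5 kcal/mol, is higher than that for the dimethoxyboryl member, 2.7 kcal/mol. As for the gap, the blind forecast of 3.0 kcal/mol for the gap by which the dimethoxyboryl member would lie below the other, both barriers taken in electronic energy above the separated molecules at ωB97M-V/def2-TZVP//B3LYP-D3(BJ)/def2-SVP in the gas phase, came out 0.8 kcal/mol too small, which counts as a hit. For the swap on C5, the calculation has it that the barrier in electronic energy above the separated molecules at ωB97M-V/def2-TZVP//B3LYP-D3(BJ)/def2-SVP in the gas phase of the dimethoxyboryl member lies 3.8 kcal/mol below that of the 4-fluorophenyl member.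

Now the two transition states. Bond orders are Wiberg bond orders in the IAO basis and charges are IAO charges, at B3LYP-D3(BJ)/def2-SVP. The bonds to ask about are N4-C5, at the atom that carries the group, and then C2-C8 at the other end of the alkyne. Along the path, the transition state is early in both members. The two members are about the same in the share of its change in bond order that C2-C8 has made, the share of its change in bond order that N4-C5 has made, the charge on C2 and the charge on N4, all at the transition state.

What differs sits on C5 itself: the charge on C5 at the transition state of the 4-fluorophenyl member, -0.03 e, is more positive than that at the transition state of the dimethoxyboryl member, -0.14 e. At the terminal alkyne carbon, the 4-fluorophenyl member has a charge of -0.22 e on C8 at the transition state of the 4-fluorophenyl member, and the dimethoxyboryl member has a charge of -0.20 e on C8 at the transition state of the dimethoxyboryl member.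

At the end of the step, with the ring closed, the reaction energy in electronic energy between the separate, relaxed molecules of the two sides at ωB97M-V/def2-TZVP//B3LYP-D3(BJ)/def2-SVP in the gas phase for the 4-fluorophenyl member, -109.5 kcal/mol, is lower than that for the dimethoxyboryl member, -106.9 kcal/mol. For the reader who wants the geometry's own level, the barrier in electronic energy above the separated molecules at B3LYP-D3(BJ)/def2-SVP in the gas phase for the dimethoxyboryl member, -2.1 kcal/mol, is lower than that for the 4-fluorophenyl member, 1.2 kcal/mol.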